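Let us write the step on the board: `CC(=O)OC[C:2](=[O:7])[CH2:5][SiH3:9]>>CC(=O)OC[C:2]([O:7][SiH3:9])=[CH2:5]` The silyl group sits on C5, the methylene carbon next to the carbonyl carbon C2, and O7 is the carbonyl oxygen on C2. On its other side, C2 carries a second methylene, and that one bears the acetate ester through its oxygen. Reading across to the product, Si9-O7 forms and Si9-C5 breaks; C2-O7 drops to a single bond and C5-C2 rises to a double bond. The ester group stays as drawn on both sides. The step drawn here, read from left to right, is a 1,3-shift of a silyl group from carbon to oxygen.

The saddle point and the minima on both sides are optimised at B3LYP-D3(BJ)/def2-SVP in gas phase, and every other level on our board is a single point on those structures. So we have three things to ask. How high is the barrier for moving silicon from C5 to O7? How far does that number differ from level to level? And what does the energy of the product look like, set against the reactant, at each of these levels?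

Unless something else is named, barriers are counted from the reactant at its lowest located minimum and given in electronic energy, in the gas phase, at B3LYP-D3(BJ)/def2-SVP. The silyl group crosses from C5 to O7 over a barrier of 34.1 kcal/mol in electronic energy above the reactant at its lowest located minimum at B3LYP-D3(BJ)/def2-SVP in the gas phase. We begin the single points with a barrier of 33.2 kcal/mol in electronic energy above the reactant at its lowest located minimum at B3LYP-D3(BJ)/6-31G(d)//B3LYP-D3(BJ)/def2-SVP in the gas phase. Beside it we write a barrier of 34.9 kcal/mol in electronic energy above the reactant at its lowest located minimum at M06-2X/6-311+G(d,p)//B3LYP-D3(BJ)/def2-SVP in the gas phase. The next line on the board carries a barrier of 29.8 kcal/mol in electronic energy above the reactant at its lowest located minimum at PBE0-D3(BJ)/def2-TZVP//B3LYP-D3(BJ)/def2-SVP in the gas phase. Under that stands a barrier of 30.0 kcal/mol in electronic energy above the reactant at its lowest located minimum at ωB97M-V/def2-TZVP//B3LYP-D3(BJ)/def2-SVP in the gas phase. The list closes with a barrier of 32.4 kcal/mol in electronic energy above the reactant at its lowest located minimum at ωB97X-D/def2-TZVP//B3LYP-D3(BJ)/def2-SVP in the gas phase.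

Now we turn from the saddle point to the reactant `CC(=O)OCC(=O)C[SiH3]` and the product `C=C(COC(C)=O)O[SiH3]`, and ask for the energy of the whole step. At the level of the geometry, the step comes with a -3.7 kcal/mol reaction energy in electronic energy between the reactant and the product, each at its lowest located minimum at B3LYP-D3(BJ)/def2-SVP in the gas phase. The first single point brings a -3.1 kcal/mol reaction energy in electronic energy between the reactant and the product, each at its lowest located minimum at B3LYP-D3(BJ)/6-31G(d)//B3LYP-D3(BJ)/def2-SVP in the gas phase. The second has a -4.3 kcal/mol reaction energy in electronic energy between the reactant and the product, each at its lowest located minimum at M06-2X/6-311+G(d,p)//B3LYP-D3(BJ)/def2-SVP in the gas phase. Next we note a -4.2 kcal/mol reaction energy in electronic energy between the reactant and the product, each at its lowest located minimum at PBE0-D3(BJ)/def2-TZVP//B3LYP-D3(BJ)/def2-SVP in the gas phase. Then stands a -5.9 kcal/mol reaction energy in electronic energy between the reactant and the product, each at its lowest located minimum at ωB97M-V/def2-TZVP//B3LYP-D3(BJ)/def2-SVP in the gas phase. The last line holds a -4.3 kcal/mol reaction energy in electronic energy between the reactant and the product, each at its lowest located minimum at ωB97X-D/def2-TZVP//B3LYP-D3(BJ)/def2-SVP in the gas phase.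

Back to the barrier, and to how far the number differs from level to level. We hold each single point against the geometry's own level, in the order we used above. Going from B3LYP-D3(BJ)/def2-SVP to B3LYP-D3(BJ)/6-31G(d)//B3LYP-D3(BJ)/def2-SVP, in electronic energy in the gas phase, moves the barrier, counted from the reactant at its lowest located minimum, by 0.9 kcal/mol: the two values count as about the same. For the next level on the board, going from B3LYP-D3(BJ)/def2-SVP to M06-2X/6-311+G(d,p)//B3LYP-D3(BJ)/def2-SVP, in electronic energy in the gas phase, moves the barrier, counted from the reactant at its lowest located minimum, by 0.8 kcal/mol: the two values count as about the same. Then, going from B3LYP-D3(BJ)/def2-SVP to PBE0-D3(BJ)/def2-TZVP//B3LYP-D3(BJ)/def2-SVP, in electronic energy in the gas phase, lowers the barrier, counted from the reactant at its lowest located minimum, by 4.3 kcal/mol. Next, going from B3LYP-D3(BJ)/def2-SVP to ωB97M-V/def2-TZVP//B3LYP-D3(BJ)/def2-SVP, in electronic energy in the gas phase, lowers the barrier, counted from the reactant at its lowest located minimum, by 4.1 kcal/mol. And for the last of them, going from B3LYP-D3(BJ)/def2-SVP to ωB97X-D/def2-TZVP//B3LYP-D3(BJ)/def2-SVP, in electronic energy in the gas phase, lowers the barrier, counted from the reactant at its lowest located minimum, by 1.7 kcal/mol.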